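Every bond and the stereocentre stay the same on both sides of this step, and one drawing serves for both ends: `C12(C(NC[C@H]1c1ccc(cc1)F)=O)CC[N:4]([C:5]1([CH2:3]C)[CH2:1][CH2:7][CH2:8][CH2:2][CH2:6]1)CC2`. What happens here is a cyclohexane ring passing out of its chair. The moving atoms are C5-C1-C7-C8-C2-C6, and of these C1, C7, C8, C2 and C6 are plain methylene carbons. The origin of the energies and geometries is the neural network potential OrbMol v2. All the substitution on this ring sits at C5, which carries the ethyl group through C3 and the piperidine nitrogen N4. The piperidine ring leads on to a spiro pyrrolidinone, and the fluorophenyl group sits on the pyrrolidinone carbon beside the spiro centre. These rings lie outside the moving part. The drawing leaves two questions open: which group on C5 stands axial in the starting chair, and what form does the ring reach on leaving it? C3 on C5 is equatorial and N4 on C5 is axial in the starting chair. The path starts from this chair, which need not be the lower one. A chair stands at the start and a twist-boat at the end. The ring's puckering amplitude reads 0.61 Å at the top of the barrier, against 0.59 Å in the chair and 0.79 Å in the twist-boat. The potential approximates ωB97M-V with def2-TZVPD. One question remains: what does this passage cost in energy? Gas-phase electronic energy is meant, measured from the starting form. The forward passage crosses a barrier of 9.2 kcal/mol. One initial conformer underlies the barrier. The step ends 6.5 kcal/mol above its start. From the twist-boat the ring faces a barrier of 2.7 kcal/mol for the way back. Other ways out of this chair, and the other chair, were not computed.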